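How high is the barrier for each of the two ways in which the azide `N#CCN=[N+]=[N-]` can add across the alkene `C=CB(OC)OC`, and what sets the two transition states apart?

In the labelled azide `N#CC[N:8]=[N+:9]=[N-:1]`, the cyanomethyl group sits on N8, N9 is the central nitrogen and N1 is the bare terminal nitrogen. As drawn, N9 carries a positive formal charge and N1 a negative one. In the labelled alkene `COB(OC)[CH:7]=[CH2:5]`, C7 carries the boron atom with its two methoxy groups, and C5 is a methylene end. Each molecule thus offers two different ends: N8 and N1 on the azide, C7 and C5 on the alkene. Two pairings of these ends are possible.

On the substituted carbon at substituted nitrogen path, N8-C7 and N1-C5 form, as in `N#CC[N:8]=[N+:9]=[N-:1].COB(OC)[CH:7]=[CH2:5]>>COB(OC)[C@H:7]1[N:8](CC#N)[N:9]=[N:1][CH2:5]1`. The product `COB(OC)[C@@H:7]1[CH2:5][N:1]=[N:9][N:8]1CC#N` has the nitrogen with the cyanomethyl group bonded directly to the carbon with the boron atom. On the substituted carbon at terminal nitrogen path, N8-C5 and N1-C7 form, as in `N#CC[N:8]=[N+:9]=[N-:1].COB(OC)[CH:7]=[CH2:5]>>COB(OC)[C@H:7]1[N:1]=[N:9][N:8](CC#N)[CH2:5]1`. The product `COB(OC)[C@@H:7]1[CH2:5][N:8](CC#N)[N:9]=[N:1]1` has the carbon with the boron atom bonded to the bare nitrogen, and the nitrogen with the cyanomethyl group bonded to the methylene carbon. Each product is a five-membered ring, and in each of them N8-N9 and C5-C7 drop to single bonds. The two paths differ only in which nitrogen meets which carbon.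

Three questions are open. How far have the new bonds come at each transition state? What barrier does each path have, and what is the gap between them? How evenly do the two new bonds form on each path?

Both transition states hold the reacting atoms in a ring of five atoms. The saddle point that joins N8 to C7 shows lengths of 2.19 Å for N8-C7 and 2.10 Å for N1-C5 at the transition state of the substituted carbon at substituted nitrogen path. Progress is counted in bond order, and bond orders are Wiberg bond orders in the IAO basis, at B3LYP-D3(BJ)/def2-SVP. In this structure, on average the two forming bonds stand at 35% of their change in bond order at the transition state of the substituted carbon at substituted nitrogen path. The saddle point that joins N8 to C5 shows lengths of 2.13 Å for N8-C5 and 2.25 Å for N1-C7 at the transition state of the substituted carbon at terminal nitrogen path. Here, on average the two forming bonds stand at 33% of their change in bond order.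

Now the barriers. Unless something else is named, an energy here is an electronic energy at ωB97M-V/def2-TZVP on geometries from B3LYP-D3(BJ)/def2-SVP in the gas phase, and a barrier is counted from the separated molecules. In the calculation, from the substituted carbon at terminal nitrogen path to the substituted carbon at substituted nitrogen path the barrier in electronic energy above the separated molecules at ωB97M-V/def2-TZVP//B3LYP-D3(BJ)/def2-SVP in the gas phase goes up by 1.6 kcal/mol, from 14.0 kcal/mol to 15.6 kcal/mol. On the fork itself, the substituted carbon at terminal nitrogen path is favoured over the substituted carbon at substituted nitrogen path, of the paths computed.

What sets the two transition states apart? Start with the progress of the new bonds: the mean share of their change in bond order that the two forming bonds have made at the transition state of the substituted carbon at terminal nitrogen path, 33%, and that at the transition state of the substituted carbon at substituted nitrogen path, 35%, are about the same. As for position, the transition state is early in both paths. Next comes the balance between the two new bonds within each structure, and here the synchronicity at the transition state of the substituted carbon at substituted nitrogen path, 0.87, is smaller than that at the transition state of the substituted carbon at terminal nitrogen path, 0.95. N8-C5 and N1-C7 are about equally far along at the transition state of the substituted carbon at terminal nitrogen path, and in distance N8-C5 at the transition state of the substituted carbon at terminal nitrogen path, 2.13 Å, is shorter than N1-C7, 2.25 Å. The remaining pair of new bonds has its own distances: N1-C5 at the transition state of the substituted carbon at substituted nitrogen path, 2.10 Å, is shorter than N8-C7, 2.19 Å.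

Do the two products differ in energy? The reaction energy in electronic energy between the separate, relaxed molecules of the two sides at ωB97M-V/def2-TZVP//B3LYP-D3(BJ)/def2-SVP in the gas phase on the substituted carbon at terminal nitrogen path, -33.7 kcal/mol, and that on the substituted carbon at substituted nitrogen path, -33.3 kcal/mol, are about the same. One further pair of barrier values remains, from the method that supplied the geometries: the barrier in electronic energy above the separated molecules at B3LYP-D3(BJ)/def2-SVP in the gas phase on the substituted carbon at terminal nitrogen path, 7.8 kcal/mol, and that on the substituted carbon at substituted nitrogen path, 7.9 kcal/mol, are about the same.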